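Picture yourself with only the drawings in hand. The forecaster thought at once of a fragmentation at a carbon that bears two nitrogen atoms. Here is the molecule, with its labels: `C[N:9](CN)[CH2:6][NH2:4]`. What can you read off the drawing? C6 is bonded to N9, to N4 and to H6. N9 also carries a methyl group and a second aminomethyl arm. On the product side stand two fragments, `[NH2+:4]=[CH-:6]` and `C[NH:9]CN`. Three things must therefore happen. C6-N9 breaks. C6-H6 breaks. N9-H6 forms. The hydrogen leaves the carbon for the very nitrogen that is departing from that carbon.

How did the forecaster go on from there? The forecaster pictured the hydrogen bridging a carbon and a nitrogen that are themselves being pulled apart, and it reasoned that the overlap along such a migration would be poor. A transfer of this kind should therefore be costly, in the forecaster's view. The forecaster argued that the lone pair on N4 would help, since it could donate toward the carbon as the leaving nitrogen pulls away. That help should bring the cost below that of a plain amine elimination, the forecaster thought. The forecaster judged that the groups on N9 would change little. On the look of the saddle point, the forecaster reasoned that two strong single bonds would be traded for less in return. The forecaster concluded that the transition state should look like the products, with the bond to the leaving nitrogen already stretched and the hydrogen past the midpoint of its journey.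

Now to the calculation, and geometry comes before energy. Where does the hydrogen start? The calculation gives a C6-H6 distance of 1.10 Å at the reactant end of the path. At the saddle point the calculation puts a C6-H6 distance of 1.22 Å at the transition state. On this length, the forecast of 1.35 Å for C6-H6 is 0.13 Å longer than the calculated value and counts as a hit.

And the bond to the leaving nitrogen? It starts from a C6-N9 distance of 1.47 Å at the reactant end of the path. The calculation then finds a C6-N9 distance of 2.22 Å at the transition state. On this second length, the forecast of 2.00 Å for C6-N9 is 0.22 Å shorter than the calculated value. For the bond that is being made, the calculation gives an N9-H6 distance of 1.35 Å, and an N9-H6 distance of 1.02 Å at the product end of the path.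

Distances tell you where the atoms are. How much bonding is there between them? You need a convention for that: by bond order is meant the Wiberg bond order in the IAO basis, by charge the IAO charge, at B3LYP-D3(BJ)/def2-SVP. With it, the calculation assigns a bond order of 0.61 for C6-H6 at the transition state and a bond order of 0.48 for C6-N9. The bond under construction shows a bond order of 0.32 for N9-H6. The bond to the nitrogen that stays shows a bond order of 1.44 for C6-N4.

How far along is each change? According to the calculation, C6-N9 has made 50% of its change in bond order. For the hydrogen's old bond, C6-H6 has made 35% of its change in bond order, and for its new one, N9-H6 has made 35% of its change in bond order. Over the whole set, on average the three forming and breaking bonds stand at 40% of their change in bond order. The calculation also gives a synchronicity of 0.87 at the transition state, and the path runs in one stage. On the position of the saddle point, the blind forecast that the transition state would be late does not hold: the transition state is early.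

That leaves the height of the climb. You need the convention for the energies before any number: barriers are counted from the minimum at the reactant end of the path; unless something else is named they are given in electronic energy, in the gas phase, at ωB97M-V/def2-TZVP//B3LYP-D3(BJ)/def2-SVP. What lies at the far end of the path? The calculation gives a 47.3 kcal/mol reaction energy in electronic energy between the minima at the two ends of the path at ωB97M-V/def2-TZVP//B3LYP-D3(BJ)/def2-SVP in the gas phase. For the climb itself the calculation gives a 72.1 kcal/mol barrier in electronic energy above the minimum at the reactant end of the path at ωB97M-V/def2-TZVP//B3LYP-D3(BJ)/def2-SVP in the gas phase. On this height, the blind forecast of 58.0 kcal/mol for the barrier in electronic energy above the minimum at the reactant end of the path at ωB97M-V/def2-TZVP//B3LYP-D3(BJ)/def2-SVP in the gas phase lies 14.1 kcal/mol under the calculated value.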